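A: Start from the drawing, `C#C/[C:4](C)=[CH:3]/[CH:2]=[C:5]=N`. C4 carries a methyl group and an ethynyl group and is double-bonded to C3. C3 and C2 each carry one hydrogen. C5 is the middle carbon of a cumulated unit that ends in nitrogen.

B: And the product?

A: `[H]/N=[C:5]1/[CH:2]=[CH:3][C:4]1(C)C#C`. C4-C5 forms, so the chain from C4 through C3 and C2 to C5 becomes a four-membered ring. C4-C3 drops to a single bond, C3-C2 rises to a double bond, C2-C5 drops to a single bond. C4 ends up with four carbon neighbours, and C5 keeps a double bond to nitrogen outside the ring.

B: What would someone say who had only these drawings?

A: The forecaster reasoned that the cumulated unit would have to bend and that the chain would have to twist out of conjugation. It reasoned that the new bond would still be long at the saddle point. The two groups on C4 were expected to push the barrier toward the upper part of the usual range for such closures. The forecaster thought that the ethynyl group's conjugation with the chain would be given up on closure.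

B: And the position of the saddle point, and the shape of the path?

A: The forecaster judged that the closure should change the energy only slightly, with much reorganisation of the geometry, so the transition state was expected midway. With only one bond to be made, the forecaster expected a path without a pause.

B: Then the conventions, please, ahead of any value.

A: For the energies, what follows is electronic energy at B3LYP-D3(BJ)/def2-SVP in the gas phase wherever nothing else is named, with each barrier counted from the minimum at the reactant end of the path. For the bonding measure, the bond orders are of Wiberg's kind, in the IAO basis.

B: Take me to a place on the climb and look at the gap between the two ends of the chain.

A: 26% into the stretch of the path in which the bonds change, the electronic energy at B3LYP-D3(BJ)/def2-SVP in the gas phase stands at 33.1 kcal/mol above the minimum at the reactant end of the path; C4-C5 is 2.27 Å long (bond order 0.27).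

B: How high is the top?

A: The path's summit gives a barrier in electronic energy above the minimum at the reactant end of the path at B3LYP-D3(BJ)/def2-SVP in the gas phase that comes to 34.8 kcal/mol. A single-point refinement on the same geometry yields a barrier in electronic energy above the minimum at the reactant end of the path at ωB97M-V/def2-TZVP//B3LYP-D3(BJ)/def2-SVP in the gas phase that comes to 35.0 kcal/mol.

B: Set that beside the blind number.

A: On the height, the blind forecast of 28.0 kcal/mol for the barrier in electronic energy above the minimum at the reactant end of the path at B3LYP-D3(BJ)/def2-SVP in the gas phase lies 6.8 kcal/mol under the calculated value.

B: Where along the bond changes does the top sit?

A: The transition state lies at 39% of the stretch of the path in which the bonds change. The blind forecast that the transition state would be central holds: judged by how far the bond changes have come, the transition state is central.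

B: Now the product side. What does the ring bond look like close to the end of the stretch?

A: 94% into the stretch of the path in which the bonds change, the electronic energy at B3LYP-D3(BJ)/def2-SVP in the gas phase stands at 16.4 kcal/mol above the minimum at the reactant end of the path; C4-C5 is 1.72 Å long (bond order 0.82).

B: Is there any break in the course between the two ends?

A: Regarding the course of the path, the blind forecast that the path would run in one stage holds: the path has a single stage.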